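Here is the problem as it is set. We take the step `C[CH:5]([OH:6])[C:3](=O)[O:8]N>>C[CH:5]([O:8]N)[C:3](=O)[OH:6]`, in which two oxygen substituents change places between neighbouring carbons. The convention is this: the level is B3LYP-D3/TZVP in the gas phase and the energies are given in electronic energy, unless something else is named; a barrier is counted from the reactant as the data set optimised it on its own. The RGD1 data set gives the energies, at B3LYP-D3/TZVP; ours, on the set's geometries, are the bond orders and charges, at B3LYP-D3(BJ)/def2-SVP; the set assigned the saddle point to this reaction with a trained classifier, and it reports no path followed from it at a DFT level. The data set lists this step in the opposite direction: the side told here as the reactant is the one that it lists as the product, and the barrier told here is counted from the data set's own energies of the saddle point and of that side. We are asked how high the barrier is, and what the four changing carbon-oxygen distances are at the transition state.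

Let us read the drawn structures. In the reactant `C[CH:5]([OH:6])[C:3](=O)[O:8]N`, C5 carries a methyl group, a hydrogen and the hydroxyl oxygen O6, and it is bonded to C3. C3 is the carbonyl carbon, and its single-bonded oxygen O8 carries the amino group. In the product `C[CH:5]([O:8]N)[C:3](=O)[OH:6]`, O8 with its amino group sits on C5, and O6 with its hydrogen sits on C3, which makes the carboxylic acid group. So four bonds change. C5-O6 breaks and C3-O8 breaks. C5-O8 forms and C3-O6 forms. The reacting atoms C3, O6, C5 and O8 make a ring of four atoms at the transition state, and the product side is one molecule.

What would we say with only the whiteboard? The forecaster pictured a dyotropic exchange in which each oxygen would bridge both carbons. It reasoned that such a small ring of partial bonds should be costly, and that nothing in the gas phase would stabilise the stretched bonds. The forecaster thought that the carbonyl oxygen could donate toward C3 as O8 departs, and that this should help somewhat. On that reasoning it expected a very high barrier. For the breaking bonds, the forecaster judged the aminooxy group to be the better leaving group, so it expected C3-O8 to be the more stretched of the two. The forecaster reasoned that C5-O6 would break less readily, so it should be the shorter one.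

Now the height of the climb. The calculation gives a barrier in electronic energy at B3LYP-D3/TZVP in the gas phase (above the reactant as the data set optimised it on its own) that comes to 75.6 kcal/mol. On the barrier: the blind forecast of 62.0 kcal/mol for the barrier in electronic energy at B3LYP-D3/TZVP in the gas phase (above the reactant as the data set optimised it on its own) came out 13.6 kcal/mol too low.

We ask next how the two sides stand against each other. The calculation gives a reaction energy of -3.4 kcal/mol in electronic energy at B3LYP-D3/TZVP in the gas phase (between the molecules of the two sides, each as the data set optimised it on its own). For the way back it gives a reverse barrier in electronic energy at B3LYP-D3/TZVP in the gas phase (above the product as the data set optimised it on its own) that comes to 79.1 kcal/mol.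

Then the geometry of the four-atom ring. The saddle point shows 2.25 Å for C5-O6 and 1.53 Å for C3-O8 and 2.27 Å for C5-O8 and 1.47 Å for C3-O6 at the transition state. On the bond from the alpha carbon to the hydroxyl oxygen: the forecast of 1.92 Å for C5-O6 came out 0.33 Å too short. On the bond from the carbonyl carbon to the aminooxy oxygen: the forecast of 2.02 Å for C3-O8 came out 0.49 Å too long.

The ring has two kinds of edge, and we want to see that in the bonding as well. A word on terms: by bond order is meant the Wiberg bond order in the IAO basis, by charge the IAO charge, at B3LYP-D3(BJ)/def2-SVP on the data set's geometries. For the two breaking bonds, the bond order of C5-O6 at the transition state, 0.26, is smaller than that of C3-O8, 0.72. For the two forming bonds, the bond order of C5-O8 at the transition state, 0.18, is smaller than that of C3-O6, 0.78. On how far each breaking bond has come: C5-O6 has made 76% of its change in bond order at the transition state, and C3-O8 has made 34% of its change in bond order. On the forming pair: C5-O8 has made 18% of its change in bond order, and C3-O6 has made 72% of its change in bond order. Comparing the two bonds of O6, C5-O6 and C3-O6 are about equally far along at the transition state. Over the whole ring, on average the four forming and breaking bonds stand at 50% of their change in bond order at the transition state, and this is a central transition state.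

Last, where does the charge sit on the two carbons? The calculation gives C5 with a charge of 0.11 e at the transition state and C3 with a charge of 0.55 e. The two oxygens come out as O8 with a charge of -0.36 e and O6 with a charge of -0.52 e.

In short: a barrier of 75.6 kcal/mol in electronic energy at B3LYP-D3/TZVP in the gas phase (above the reactant as the data set optimised it on its own); C5-O6 at 2.25 Å and C3-O8 at 1.53 Å and C5-O8 at 2.27 Å and C3-O6 at 1.47 Å at the transition state.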